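Start with the drawing and take nothing else on trust. In `CS[C:5]1=[CH:10][C@H:6]2[C:7](=O)[O:11][C@@H:3]1[C:1](C(F)(F)F)=[CH:8]2` the methylthio group sits on C5 and the trifluoromethyl group on C1, and C3 stands between those two carbons. C3 carries the ring oxygen O11. C6 carries the carbonyl carbon C7. C3 and C6 hold one hydrogen each, and C6 is joined to C8 and C10. The whole step is drawn as `CS[C:5]1=[CH:10][C@H:6]2[C:7](=O)[O:11][C@@H:3]1[C:1](C(F)(F)F)=[CH:8]2>>O=[C:7]=[O:11].CS[c:5]1[cH:3][c:1](C(F)(F)F)[cH:8][cH:6][cH:10]1`. As drawn, from left to right, this step is a retro-Diels-Alder loss of carbon dioxide from the bicyclic adduct of a 2-pyrone and an alkyne. As drawn, two bonds break, C6-C7 and C3-O11. C7 leaves with O11 and its carbonyl oxygen as `O=C=O`, and C1, C3, C5, C6, C8 and C10 remain as the six-membered ring of `CSc1cccc(C(F)(F)F)c1`.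

The forecaster reasoned that no bond would have to form between fragments, so one stage through a single transition state should carry the whole step. The new ring and free carbon dioxide should make the step strongly exothermic, so the transition state should come early and resemble the reactant. The forecaster judged C3-O11 to be the weaker of the two bonds. It expected C3-O11 to stretch ahead of C6-C7, since C3 would take on positive character next to the sulfur on C5 and O11 would pass negative character into the carbonyl, though it was probably mistaken to count on the sulfur, whose lone pair donates towards C10 and not C3. The forecaster guessed a barrier from the mild temperatures it expected for this loss of carbon dioxide.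

Before any figure is trusted, its terms: barriers are counted from the minimum at the reactant end of the path; unless something else is named they are given in electronic energy, in the gas phase, at B3LYP-D3(BJ)/def2-SVP. Bond orders are Wiberg bond orders in the IAO basis. Where do C6-C7 and C3-O11 stand on the way up? 24% into the stretch of the path in which the bonds change, the electronic energy at B3LYP-D3(BJ)/def2-SVP in the gas phase stands at 14.3 kcal/mol above the minimum at the reactant end of the path; C6-C7 is 1.69 Å long (bond order 0.74), C3-O11 is 1.80 Å long (0.63). And the saddle point: where does the transition state lie on the stretch? The transition state comes at 37% of the stretch of the path in which the bonds change. The blind forecast that the transition state would be early does not hold: the two breaking bonds have made 41% of their change in bond order at the transition state, on average: by that measure (under 40% early, over 60% late) it is central; where it lies on the way, in per cent of the stretch, is another measure.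

How high is that pass? The calculation offers a 20.5 kcal/mol barrier in electronic energy above the minimum at the reactant end of the path at ωB97M-V/def2-TZVP//B3LYP-D3(BJ)/def2-SVP in the gas phase. Beside it stands a 16.6 kcal/mol barrier in electronic energy above the minimum at the reactant end of the path at B3LYP-D3(BJ)/def2-SVP in the gas phase. The blind forecast of 23.0 kcal/mol for the barrier in electronic energy above the minimum at the reactant end of the path at B3LYP-D3(BJ)/def2-SVP in the gas phase was 6.4 kcal/mol too high.

Which of C3-O11 and C6-C7 has gone further at that point? At the transition state, C6-C7 is less advanced than C3-O11. Where does each reach the middle of its change? C3-O11 reaches half of its change at 37% of the stretch of the path in which the bonds change, and C6-C7 reaches half of its change at 49% of that stretch. On the sequence of the two bonds, the blind forecast that C3-O11 would change before C6-C7 along the path has the numbers leaning for it: they put C3-O11 ahead, though not by enough on every measure for a firm call.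

How many stages does the path pass through? The forecast that the path would run in one stage holds: the path runs in one stage.

What is left of C6-C7 and C3-O11 past the saddle point? 51% into the stretch of the path in which the bonds change, the electronic energy at B3LYP-D3(BJ)/def2-SVP in the gas phase stands at 13.0 kcal/mol above the minimum at the reactant end of the path; C6-C7 is 1.92 Å long (bond order 0.42), C3-O11 is 2.02 Å long (0.26). At 51% of that stretch the path is not yet at its end: the energy there lies 66.8 kcal/mol above the minimum at the product end of the path. The calculation ends on a reaction energy in electronic energy between the minima at the two ends of the path at B3LYP-D3(BJ)/def2-SVP in the gas phase that comes to -53.8 kcal/mol.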